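Start with what the forecaster could see: the structures, the bonds that change, the level and the medium. It could see no number from the calculation, neither an energy nor a length nor a bond order. You get the same view now: `NC(N)(C[CH2:7][CH2:9][OH:1])[C:5](O)=[O:2]>>NC1(N)C[CH2:7][C:5]1(O)[OH:2].[O:1]=[CH2:9]`.

Read it from the left. One carbon carries two amino groups, a carboxyl group and a chain of three carbons that ends in a hydroxyl group. C7 is the middle carbon of that chain, C9 is the carbon bearing O1, and H1 is the hydroxyl hydrogen. C5 is the carboxyl carbon and O2 its carbonyl oxygen. On the right stand a ring of four carbons, with two hydroxyl groups on C5, and formaldehyde.

Which bonds change? Two form, C7-C5 and O2-H1, and two break, C9-C7 and O1-H1. C9-O1 rises to a double bond and C5-O2 drops to a single bond.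

What would you make of that with structures alone? The forecaster reasoned that C7, C9, O1, H1, O2 and C5 would pass through a cyclic transfer in a ring of six atoms. It thought that closing a four-membered ring would push the barrier up. It reasoned that giving up the carbonyl group at C5 would push the barrier up as well. The forecaster judged that a product side lying above the reactant would make the transition state late. It pictured C9-C7 as already long at that point, and it pictured C7-C5 as short for a bond in formation. The forecaster concluded with a figure for the barrier and a length for each of these two bonds.

Turn now to the energies, where what follows is electronic energy at ωB97M-V/def2-TZVP on geometries from B3LYP-D3(BJ)/def2-SVP in the gas phase wherever nothing else is named, with each barrier counted from the minimum at the reactant end of the path. For the step as a whole, the calculation arrives at a reaction energy in electronic energy between the minima at the two ends of the path at ωB97M-V/def2-TZVP//B3LYP-D3(BJ)/def2-SVP in the gas phase that comes to 36.4 kcal/mol. And how high is the climb to the saddle point? The barrier in electronic energy above the minimum at the reactant end of the path in the gas phase, always with the saddle point and the minima on both sides as optimised at B3LYP-D3(BJ)/def2-SVP, comes to 80.7 kcal/mol at B3LYP-D3(BJ)/def2-SVP, 82.5 kcal/mol at M06-2X/def2-TZVP and 83.2 kcal/mol at ωB97M-V/def2-TZVP. The blind forecast of 58.0 kcal/mol for the barrier in electronic energy above the minimum at the reactant end of the path at ωB97M-V/def2-TZVP//B3LYP-D3(BJ)/def2-SVP in the gas phase was 25.2 kcal/mol too low.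

Next, the geometry, beginning with the new carbon-carbon bond. The product has C7-C5 at 1.55 Å at the product end of the path, and the saddle point has C7-C5 at 2.18 Å at the transition state. The forecast of 2.05 Å for C7-C5 was 0.13 Å too short, which counts as a hit.

What of the carbon-carbon bond that breaks? The reactant has C9-C7 at 1.53 Å at the reactant end of the path, and the saddle point has C9-C7 at 2.31 Å at the transition state. The forecast of 2.10 Å for C9-C7 was 0.21 Å too short.

And H1, on its way from O1 to O2? The saddle point carries O1-H1 at 1.34 Å and O2-H1 at 1.09 Å.

To see how far each bond has come, you need bond orders and charges, and here charges are IAO charges and bond orders are Wiberg bond orders in the IAO basis, at B3LYP-D3(BJ)/def2-SVP. The bond order of C7-C5 at the transition state, 0.41, is smaller than that of O2-H1, 0.55. The bond order of C9-C7 at the transition state, 0.34, and that of O1-H1, 0.30, are about the same. The two carbon-oxygen bonds on the list show a C9-O1 bond order of 1.55 at the transition state and a C5-O2 bond order of 1.27.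

What happens on C7, the carbon that changes partners? You start from C7 with a charge of -0.25 e at the reactant end of the path and arrive at C7 with a charge of -0.41 e at the transition state.

Now take the bonds one at a time. For the new carbon-carbon bond, C7-C5 has covered 43% of the way to its product bond order. For the bond that breaks, C9-C7 has covered 66% of the way to its product bond order. With H1, O1-H1 has covered 68% of the way to its product bond order, and O2-H1 has covered 66% of the way to its product bond order. The path runs in one stage, and along the path O1-H1 and O2-H1 change together. The four forming and breaking bonds have made 61% of their change in bond order on average at the transition state. The blind forecast that the transition state would be late holds: this is a late transition state.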